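The frontier orbitals of two molecules open this case, and partner A is `[CH2:5]=[CH:3][C:4](=[CH2:1])C(F)(F)F`, which bears C1, C3, C4 and C5, and partner B is `C/[CH:6]=[CH:7]\C(=O)CC`, which bears C6 and C7. Partner A places the HOMO of partner A at -7.2 eV at B3LYP-D3(BJ)/def2-SVP and the LUMO of partner A at -1.6 eV at B3LYP-D3(BJ)/def2-SVP. For partner B, the corresponding pair is the HOMO of partner B at -6.7 eV at B3LYP-D3(BJ)/def2-SVP and the LUMO of partner B at -1.5 eV at B3LYP-D3(BJ)/def2-SVP.

The step under discussion is drawn as `FC(F)(F)[C:4]([CH:3]=[CH2:5])=[CH2:1].CCC(=O)/[CH:7]=[CH:6]\C>>CCC(=O)[C@H:7]1[CH2:1][C:4](C(F)(F)F)=[CH:3][CH2:5][C@H:6]1C`. The step drawn here, read from left to right, is a Diels-Alder reaction. Two bonds form, C5-C6 and C1-C7, and a six-membered ring closes in the product. Within that ring, C3-C4 rises to a double bond, while C5-C3, C4-C1 and C6-C7 each drop to a single bond. The trifluoromethyl group stands on C4, the propanoyl group on C7 and a methyl group on C6.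

Two questions arise from these structures. Which of the two orbital gaps is the narrower, and in which direction does charge actually move? On the first, the gap from the HOMO of partner A to the LUMO of partner B at B3LYP-D3(BJ)/def2-SVP, 5.7 eV, is larger than the gap from the HOMO of partner B to the LUMO of partner A at B3LYP-D3(BJ)/def2-SVP, 5.1 eV. For the second, a definition is needed: charges are IAO charges and bond orders are Wiberg bond orders in the IAO basis, at B3LYP-D3(BJ)/def2-SVP. In the calculation, partner A has given up 0.03 e of charge at the transition state, and partner B has taken up 0.03 e of charge at the transition state.

How long are the two forming bonds at the saddle point, and what order have they reached? The optimised structure has C5-C6 at 2.16 Å and C1-C7 at 2.37 Å at the transition state. Those distances come with a C5-C6 bond order of 0.40 and a C1-C7 bond order of 0.29. What of the bonds already present in the two partners? The same structure carries a C3-C4 bond order of 1.33 and a C6-C7 bond order of 1.44. Where, then, does this point lie between reactants and product? Here the two forming bonds have made 34% of their change in bond order on average. Accordingly, the transition state is early, and the path has a single stage.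

What does it cost to bend each partner into this shape, and how high is the resulting barrier? For the energies that come next, unless something else is named, barriers are counted from the separated molecules and given in free energy (harmonic, 1 atm), in the gas phase, at ωB97M-V/def2-TZVP//B3LYP-D3(BJ)/def2-SVP. On the cost of bending, the electronic distortion energy of partner B at B3LYP-D3(BJ)/def2-SVP in the gas phase, 10.6 kcal/mol, is smaller than that of partner A, 17.9 kcal/mol. Set against that cost is an electronic interaction energy of -18.0 kcal/mol between the two distorted partners at the transition state at B3LYP-D3(BJ)/def2-SVP in the gas phase. For the step as a whole, the calculation gives a 32.7 kcal/mol barrier above the separated molecules, in free energy (harmonic, 1 atm) at ωB97M-V/def2-TZVP//B3LYP-D3(BJ)/def2-SVP in the gas phase. Where does the step end? Its product lies at a reaction energy that comes to -28.0 kcal/mol between the separate, relaxed molecules of the two sides, in free energy (harmonic, 1 atm) at ωB97M-V/def2-TZVP//B3LYP-D3(BJ)/def2-SVP in the gas phase.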